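One bond has to go in `c1cncc([C@H:7]2[CH:4]=[CH:3][O:9]2)c1>>c1cncc(/[CH:7]=[CH:4]\[CH:3]=[O:9])c1`: O9-C7 breaks. Three other bonds change in the same step: O9-C3 rises to a double bond, C4-C7 rises to a double bond, and C3-C4 drops to a single bond. The step drawn here, read from left to right, is a four-electron ring opening of a 2H-oxete.

The ring as drawn has four atoms, O9, C3, C4 and C7. C7 is the carbon that carries the pyridine ring, and it also carries one hydrogen. C3 and C4 each carry one hydrogen and stand joined by the ring double bond. On the right-hand side the ring is gone: the product is an open-chain aldehyde, with C3 as the aldehyde carbon and the pyridine ring still on C7.

A chemist looking at this drawing has several things to ask. Is there an intermediate on the way, or does one saddle point connect the two ends? How far does O9-C7 stretch to get there? How far have the other three bonds come by then? Does charge pile up on O9 or on C7 as the ring opens? And how much does the whole thing cost, and how much comes back?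

The path has a single stage. The bond orders are of Wiberg's kind, in the IAO basis and the charges are IAO charges, at B3LYP-D3(BJ)/def2-SVP. The optimised structures have O9-C7 measuring 1.48 Å at the reactant end of the path and O9-C7 measuring 2.07 Å at the transition state. On the breaking side stands O9-C7 with a bond order of 0.44, and O9-C7 has made 56% of its change in bond order. The three other bonds show O9-C3 with a bond order of 1.38, C4-C7 with a bond order of 1.20 and C3-C4 with a bond order of 1.52.

Now the two ends of the breaking bond. The oxygen has O9 with a charge of -0.37 e at the reactant end of the path and O9 with a charge of -0.44 e at the transition state. The carbon bearing the pyridine ring has C7 with a charge of 0.11 e at the reactant end of the path and C7 with a charge of 0.10 e at the transition state.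

Where does this saddle point lie between reactant and product? The transition state is central.

How high is the climb? Barriers are counted from the minimum at the reactant end of the path; unless something else is named they are given in electronic energy, in the gas phase, at ωB97X-D/def2-SVP//B3LYP-D3(BJ)/def2-SVP. On that footing the calculation gives a barrier in electronic energy above the minimum at the reactant end of the path at ωB97X-D/def2-SVP//B3LYP-D3(BJ)/def2-SVP in the gas phase that comes to 30.7 kcal/mol. What does the choice of functional and basis set do to this figure? Across the set of methods tried, the barrier in electronic energy above the minimum at the reactant end of the path in the gas phase, always with the saddle point and the minima on both sides as optimised at B3LYP-D3(BJ)/def2-SVP, comes to 24.3 kcal/mol at B3LYP-D3(BJ)/def2-SVP, 23.5 kcal/mol at B3LYP-D3(BJ)/6-31G(d), 32.2 kcal/mol at M06-2X/6-311+G(d,p), 33.2 kcal/mol at M06-2X/6-31G(d) and 30.7 kcal/mol at ωB97X-D/def2-SVP.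

And what does a surrounding continuum do? Going from the gas phase to the SMD (solvation model based on density) continuum model of acetonitrile at B3LYP-D3(BJ)/def2-SVP, in electronic energy, lowers the barrier, counted from the reactant at its lowest located minimum, by 1.2 kcal/mol. For the other solvent, going from the gas phase to the SMD (solvation model based on density) continuum model of toluene at B3LYP-D3(BJ)/def2-SVP, in electronic energy, moves the barrier, counted from the reactant at its lowest located minimum, by 0.5 kcal/mol, which counts as about the same.

Where does the step end? The open-chain aldehyde comes out with a reaction energy of -25.5 kcal/mol in electronic energy between the minima at the two ends of the path at ωB97X-D/def2-SVP//B3LYP-D3(BJ)/def2-SVP in the gas phase.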